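The reaction `CCOC(=O)[C:1]#[N+:8][S-:2].Fc1ccc([CH:3]=[O:7])cc1>>CCOC(=O)[C:1]1=[N:8][S:2][C@H:3](c2ccc(F)cc2)[O:7]1` asks for two new bonds, C1-O7 and S2-C3. Alongside them O7-C3 drops to a single bond, and C1-N8, drawn triple on the left, is drawn double on the right.

Both new bonds join an atom of one molecule to an atom of the other: C1 and S2 belong to the molecule with the ester group, C3 and O7 to the carbonyl partner. On the left, C1 carries the ester group and is joined to N8. N8 bears the formal positive charge and is joined to S2, which bears the formal negative charge. The partner brings the carbonyl carbon C3, double-bonded to O7, with a hydrogen and a fluorine-bearing benzene ring on C3.

On the right, S2 has two neighbours, N8 and C3, where the left side gives it N8 alone. O7 has C1 and C3 as neighbours on the right, and C3 on the left. N8 stays joined to both C1 and S2, and the right side shows no formal charges. The chain of C1, N8 and S2 and the pair C3 and O7 are linked at both ends, so a ring closes. The product as drawn has a five-membered ring.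

The step drawn here, read from left to right, is a 1,3-dipolar cycloaddition of a nitrile sulfide to a carbonyl group.

Energies and bond orders enter from here. The setting, unless another is named: electronic energy, B3LYP-D3(BJ)/def2-SVP, the gas phase, with a barrier measured from the complex of the two partners. The bond orders are of Wiberg's kind, in the IAO basis and the charges are IAO charges.

Take the two distances C1-O7 and S2-C3: at 26% of the stretch of the path in which the bonds change, the electronic energy at B3LYP-D3(BJ)/def2-SVP in the gas phase is 10.1 kcal/mol above the complex of the two partners, with C1-O7 at 2.16 Å (bond order 0.14), S2-C3 at 2.84 Å (0.14).

Where does the transition state lie? The transition state comes at 44% of the stretch of the path in which the bonds change.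

How high does it stand? The calculation finds a barrier that comes to 12.9 kcal/mol above the complex of the two partners, in electronic energy at B3LYP-D3(BJ)/def2-SVP in the gas phase. Beside it stands a barrier that comes to 13.8 kcal/mol above the complex of the two partners, in electronic energy at ωB97M-V/def2-TZVP//B3LYP-D3(BJ)/def2-SVP in the gas phase.

How far have the two forming bonds, C1-O7 and S2-C3, come at that saddle point? At the transition state the two forming bonds stand, on average, at 33% of their change in bond order; under 40% counts as early and over 60% as late, so it is early; the per cent of the stretch measures something else, the place on the way.

The path runs in one stage.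

The same two bonds, C1-O7 and S2-C3, are the ones to look at again: at 98% of the stretch of the path in which the bonds change, the electronic energy at B3LYP-D3(BJ)/def2-SVP in the gas phase is 13.2 kcal/mol below the complex of the two partners, with C1-O7 at 1.38 Å (bond order 1.00), S2-C3 at 2.08 Å (0.82).

From the point at 98% of that stretch the energy has 4.5 kcal/mol yet to fall to the minimum at the product end of the path. The whole step comes to a reaction energy of -17.7 kcal/mol between the minima at the two ends of the path, in electronic energy at B3LYP-D3(BJ)/def2-SVP in the gas phase. With the geometries unchanged, a better level, ωB97M-V/def2-TZVP, gives this step a reaction energy of -30.0 kcal/mol.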